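Which bonds have to be made and broken in `CC(C)C[N+:7]([B-:6](F)(F)[CH2:1][CH:2]=[CH2:3])=[CH2:9]>>CC(C)C[N:7]([B:6](F)F)[CH2:9][CH2:3][CH:2]=[CH2:1]`, and how high is the barrier of that step?

The bond to be made is C3-C9, and the bond to be broken is C1-B6. The step drawn here, read from left to right, is a transfer of the allyl group from boron to the imine carbon within the adduct of an allylborane with an imine, over a ring of six, giving an aminoborane. Take the reactant atom by atom. B6 carries a formal negative charge and bears two fluorines, the allyl carbon C1 and N7. N7 carries a formal positive charge and bears B6, an isobutyl group and the doubly bonded methylene carbon C9. In the allyl group, C1 is the methylene joined to boron, C2 is its neighbour, and the double bond runs from C2 to the terminal methylene C3. At the saddle point the reacting atoms form a ring of six atoms, in a chair. Across the step, C3-C2 drops to a single bond, C2-C1 rises to a double bond and N7-C9 drops to a single bond. In the product, the new C3-C9 bond makes C9 part of a butenyl chain on N7 that ends in the methylene C1, and B6, with no formal charge left on it or on N7, bears N7 and the two fluorines.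

Counted from the reactant at its lowest located minimum: electronic energies, gas phase, geometries from B3LYP-D3(BJ)/def2-SVP throughout. This step's barrier reads 8.0 kcal/mol at M06-2X/def2-TZVP and 8.8 kcal/mol at ωB97M-V/def2-TZVP, a move by +0.8 kcal/mol. In its class 192 steps are computed alike, median move +0.9 kcal/mol; eight of ten are found in the span from +0.5 kcal/mol to +1.2 kcal/mol: this step lies inside that span. The barrier at ωB97M-V/def2-TZVP of a next step computed alike is estimated by its barrier at M06-2X/def2-TZVP with the class's median added, give or take 0.4 kcal/mol: among the steps counted the allowance covered eight of ten or more. By themselves this step's two barriers differ by 0.8 kcal/mol; after the median is added the sum, 8.9 kcal/mol, stands 0.1 kcal/mol away, within the allowance. This step is itself among the 192 steps counted.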